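The forecaster could see the structures and the bonds that change. It could see no number from the calculation. I begin with the same drawing: `c1c(Cn2nn[c:1](c2C(=O)OCC)[O-:3])cccc1.C[CH2:9][Br:4]>>n1n[c:1]([O:3][CH2:9]C)c(n1Cc1ccccc1)C(=O)OCC.[Br-:4]`.

What happens here is an SN2 attack on an alkyl halide by an aryloxide.

I read the drawing. The substrate is an anion with a ring of five atoms, three of them nitrogen. The ring carries an ester group and a benzyl group. The formal negative charge sits on O3, which is bonded to C1. The bromoethane offers C9, a methylene carbon bonded to Br4. O3-C9 forms. C9-Br4 breaks. In the product O3 is bonded to both C1 and C9, and bromide stands alone.

The forecaster reasoned that O3 would be a poor nucleophile. It reasoned that the charge on O3 would be spread through the triazole ring and into the ester group. The forecaster argued that O3 would have to give up that spreading to bond to C9. The methyl group on C9 should add a small further cost. It expected a barrier above that of an alkoxide with localized charge. The forecaster pictured a fairly central transition state. O3-C9 should be partly formed there, and C9-Br4 should be clearly stretched. It guessed one length for each of these bonds.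

Those are the stakes. I turn to the calculation.

OrbMol v2 (a neural network potential) yielded both geometries and energies. To be exact, the measure is gas-phase electronic energy, from the complex of the two partners, unless noted.

How high is the step? I find a barrier that comes to 14.8 kcal/mol. The blind forecast of 21.0 kcal/mol for the barrier turned out 6.2 kcal/mol too high. The path began from one initial conformer.

Now I look at the saddle point itself. I check the three atoms of the displacement. The geometry has an angle O3-C9-Br4 of 163° at the transition state.

Then charge and bonds. Bond orders (Wiberg) and charges stem from GFN2-xTB. The substrate has given up charge at the saddle point, and the bromoethane has taken up charge at the transition state.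

How far have the bonds changed? I note an O3-C9 bond order of 0.29 in the transition structure, a C9-Br4 bond order of 0.51 and a C1-O3 bond order of 1.36.

I take the forming bond now. As a yardstick I use an O3-C9 distance of 1.45 Å at the product end of the path. Next comes an O3-C9 distance of 2.05 Å in the transition structure. The forecast of 2.00 Å for O3-C9 lay 0.05 Å too short.

I finish with the bromine side. I note C9-Br4 measuring 1.98 Å at the start of the path. Against that stands a C9-Br4 distance of 2.47 Å at the saddle point. The guess of 2.40 Å for C9-Br4 proved 0.07 Å too short. The potential was built to copy ωB97M-V in def2-TZVPD.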